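`C=C/[CH:3]=[N+:5](/C)[O-:6].C[C:2](C(F)(F)F)=[CH2:4]`

The ring comes first. At the saddle point the reacting atoms form a ring of five atoms: C3, N5 and O6 from one molecule, C2 and C4 from the other. I write the step down: `C=C/[CH:3]=[N+:5](/C)[O-:6].C[C:2](C(F)(F)F)=[CH2:4]>>C=C[C@H:3]1[N:5](C)[O:6][CH2:4][C@@:2]1(C)C(F)(F)F`. As drawn, from left to right, this step is a 1,3-dipolar cycloaddition of a nitrone to an alkene.

Now I read the labels. C3-C2 forms. O6-C4 forms. That makes two new bonds. C3-N5 drops to a single bond, and C2-C4 drops to a single bond. N5 carries the positive charge and O6 the negative charge on the left; on the right both charges are gone. C2 bears the methyl and trifluoromethyl groups. C4 is a methylene end. The terminal double bond on C3 stays as drawn. The saddle point is endo, with methyl as the reference group.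

The saddle point and the minima on both sides were optimised at B3LYP-D3(BJ)/def2-SVP in the gas phase. Every other level is a single point on those structures. How high is the barrier at each level? How far does each level shift it?

Energies are given in electronic energy at B3LYP-D3(BJ)/def2-SVP in the gas phase and a barrier is counted from the separated molecules, unless something else is named. I begin at the geometry's own level, which has a 13.3 kcal/mol barrier at B3LYP-D3(BJ)/def2-SVP in the gas phase, in electronic energy, above the separated molecules. The next single point carries a 23.4 kcal/mol barrier at B3LYP/def2-SVP//B3LYP-D3(BJ)/def2-SVP in the gas phase, in electronic energy, above the separated molecules. I turn to another basis set, which brings a 13.0 kcal/mol barrier at B3LYP-D3(BJ)/6-31G(d)//B3LYP-D3(BJ)/def2-SVP in the gas phase, in electronic energy, above the separated molecules. Another functional comes next, with a 12.1 kcal/mol barrier at PBE0-D3(BJ)/def2-SVP//B3LYP-D3(BJ)/def2-SVP in the gas phase, in electronic energy, above the separated molecules. Two single points remain. One has a 16.1 kcal/mol barrier at M06-2X/6-311+G(d,p)//B3LYP-D3(BJ)/def2-SVP in the gas phase, in electronic energy, above the separated molecules. The other has a 19.0 kcal/mol barrier at M06-2X/def2-TZVP//B3LYP-D3(BJ)/def2-SVP in the gas phase, in electronic energy, above the separated molecules.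

Now the far end of the step. What does the reaction energy come to at each level? The geometry's own level gives a reaction energy of -22.9 kcal/mol at B3LYP-D3(BJ)/def2-SVP in the gas phase, in electronic energy, between the separate, relaxed molecules of the two sides. I keep the same order of levels. Next stands a reaction energy of -14.2 kcal/mol at B3LYP/def2-SVP//B3LYP-D3(BJ)/def2-SVP in the gas phase, in electronic energy, between the separate, relaxed molecules of the two sides. Then I write down a reaction energy of -24.6 kcal/mol at B3LYP-D3(BJ)/6-31G(d)//B3LYP-D3(BJ)/def2-SVP in the gas phase, in electronic energy, between the separate, relaxed molecules of the two sides. After that comes a reaction energy of -30.0 kcal/mol at PBE0-D3(BJ)/def2-SVP//B3LYP-D3(BJ)/def2-SVP in the gas phase, in electronic energy, between the separate, relaxed molecules of the two sides. The last two entries are these. One is a reaction energy of -29.9 kcal/mol at M06-2X/6-311+G(d,p)//B3LYP-D3(BJ)/def2-SVP in the gas phase, in electronic energy, between the separate, relaxed molecules of the two sides. The other is a reaction energy of -27.0 kcal/mol at M06-2X/def2-TZVP//B3LYP-D3(BJ)/def2-SVP in the gas phase, in electronic energy, between the separate, relaxed molecules of the two sides.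

Back to the barrier, and to the shifts against the geometry's own level. Which way does each one go, and by how much? I start with the dispersion term. At B3LYP-D3(BJ)/def2-SVP, in electronic energy, the D3(BJ) dispersion term lowers the barrier, counted from the separated molecules, by 10.1 kcal/mol. Now the basis set. In electronic energy in the gas phase, the change from B3LYP-D3(BJ)/def2-SVP to B3LYP-D3(BJ)/6-31G(d)//B3LYP-D3(BJ)/def2-SVP moves the barrier, counted from the separated molecules, by 0.3 kcal/mol: the two values count as about the same. Now the next functional. In electronic energy in the gas phase, the change from B3LYP-D3(BJ)/def2-SVP to PBE0-D3(BJ)/def2-SVP//B3LYP-D3(BJ)/def2-SVP lowers the barrier, counted from the separated molecules, by 1.2 kcal/mol. Two shifts are left. In electronic energy in the gas phase, the change from B3LYP-D3(BJ)/def2-SVP to M06-2X/6-311+G(d,p)//B3LYP-D3(BJ)/def2-SVP raises the barrier, counted from the separated molecules, by 2.8 kcal/mol. I close with the last level. In electronic energy in the gas phase, the change from B3LYP-D3(BJ)/def2-SVP to M06-2X/def2-TZVP//B3LYP-D3(BJ)/def2-SVP raises the barrier, counted from the separated molecules, by 5.7 kcal/mol.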